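`Clc1ccccc1[S@@:5](=[O:7])[S:3][CH:1]1CCCC1`

You have one bond to make, H1-O7, and two to break, H1-C1 and S3-S5, in this reaction: `Clc1ccccc1[S@@:5](=[O:7])[S:3][CH:1]1CCCC1>>Clc1ccccc1[S:5][OH:7].C1CC[C:1](=[S:3])C1`. The step drawn here, read from left to right, is a syn elimination of a thiosulfinate over five centres, giving a thiocarbonyl compound and a sulfenic acid. What is the starting molecule? It is the thiosulfinate `[O:7]=[S@@:5]([S:3][CH:1]1CCCC1)c1ccccc1Cl`, a single molecule with two sulfur atoms joined to each other. S5 carries three groups as drawn: O7 on a double bond, S3 and a benzene ring. That benzene ring bears a chlorine atom on the carbon right next to the one bonded to S5. S5 is also drawn as a stereocentre. What does S3 hold on its other side? It is bonded to C1, a member of a saturated five-membered carbon ring. C1 carries H1 and two ring methylene groups. How do the reacting atoms stand at the saddle point? There C1, S3, S5, O7 and H1 form a ring of five atoms. And what comes out? You get two molecules. One is the sulfenic acid `[OH:7][S:5]c1ccccc1Cl`, in which S5-O7 drops to a single bond and O7 now bears the former H1. The other is the thiocarbonyl compound `[S:3]=[C:1]1CCCC1`, in which C1-S3 rises to a double bond. The class here is one where one molecule passes through the saddle point; the barriers stand above the reactant at its lowest located minimum, and B3LYP-D3(BJ)/def2-SVP, gas phase, supplied energies, geometries and harmonic frequencies. At absolute zero the vibrations still hold energy, the zero-point energy; its change up to the saddle point corrects the electronic barrier. For this step the calculation gives 15.6 kcal/mol in electronic energy and 11.9 kcal/mol with zero-point energy: its correction is -3.7 kcal/mol. Over 96 counted steps of the class: a median correction of -3.5 kcal/mol, -3.9 kcal/mol to -3.3 kcal/mol for four in five; this step's correction lies inside that range. To estimate a further step of this class, take 3.5 kcal/mol off its electronic barrier and expect to be within 0.4 kcal/mol, as for at least four in five counted steps. For this step the median correction gives 12.1 kcal/mol, the computed barrier 11.9 kcal/mol: a gap of 0.2 kcal/mol, inside the margin. The def2-SVP basis is too small for the bonds of oxidised sulfur. This step's electronic barrier is better taken from ωB97M-V/def2-TZVP, which on the same geometries gives 27.9 kcal/mol.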